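`O[C@]1([C@@H]2C[C@@H](CC[C@@]2(C)CCC1)[C:5](C(OC)=O)=[CH2:6])C.C1[CH:2]CCCC1`

C5 of the alkene carries the ester group and a ring carbon of a fused ring system that also holds a hydroxyl group, while C6 carries two hydrogens beside its double bond to C5: `O[C@]1([C@@H]2C[C@@H](CC[C@@]2(C)CCC1)[C:5](C(OC)=O)=[CH2:6])C.C1[CH:2]CCCC1>>C1C[C@H](C[C@@H]2[C@]1(C)CCC[C@@]2(C)O)[C:5](C(=O)OC)[CH2:6][CH:2]1CCCCC1`. The radical centre C2 carries one hydrogen and belongs to the cyclohexyl ring.

In kind, the step is an attack of a carbon radical on the methylene end of an alkene that bears a carbonyl group.

Which bonds change between the two sides? As drawn, one new bond forms, C6-C2, and nothing breaks. C6-C5 turns into a single bond. The product carries its unpaired electron on C5, the carbon that bears the ester group, and C6 has become a methylene link between C5 and the cyclohexyl ring.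

What do the two bonds measure at the saddle point? The computed structure shows C6-C2 measuring 2.34 Å at the saddle point, with C6-C5 at 1.35 Å at the transition state.

And what do they measure on either side of that picture? The alkene shows C6-C5 at 1.33 Å at the path's reactant end. The product has C6-C5 at 1.49 Å at the path's end, beside a C6-C2 separation of 1.54 Å in the path's last minimum.

How high is the climb, and what energy separates the two sides of the step? For these questions, the scale is gas-phase electronic energy, from the two partners' complex. The origin of both energies and geometries is OrbMol v2, which is a neural network potential. For the addition of the cyclohexyl radical to C6, the calculation returns a 4.8 kcal/mol barrier. Computed for the whole step is a reaction energy of -29.9 kcal/mol between the path's two minima. Only one starting conformer and arrangement of the partners was followed. The potential was built to copy ωB97M-V/def2-TZVPD.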